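`CC[CH:8]=[C:7]=O.BrC=[C:4]=[O:9]`

As drawn, C8 carries an ethyl group and one hydrogen, and its neighbour C7 carries a terminal oxygen. C8 and C7 are joined by a double bond, and C7 and that oxygen by another, giving the molecule `CC[CH:8]=[C:7]=O` a cumulated chain of two carbons and an oxygen. The partner, `BrC=[C:4]=[O:9]`, has a chain of the same kind. Its terminal oxygen is O9, and C4 stands between O9 and a carbon that bears a bromine atom and a hydrogen. C4 itself carries no substituent, and neither does C7. The bromine therefore sits next to a reacting atom, whereas the ethyl group sits directly on one.

The whole change is written as `CC[CH:8]=[C:7]=O.BrC=[C:4]=[O:9]>>CC[C@H:8]1[C:7](=O)[O:9]/[C:4]1=C/Br`. Two bonds form between the molecules: C8-C4 forms, linking the ethyl-bearing carbon to the central carbon of the partner, and C7-O9 forms, linking the central carbon of the ethyl-bearing molecule to the partner's oxygen. In the same step, C8-C7 drops to a single bond and C4-O9 drops to a single bond.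

Every atom of both reactants is present in the product, `CC[C@H:8]1[C:7](=O)[O:9]/[C:4]1=C/Br`, which contains a four-membered ring. Read around this ring, the atoms are C8, C7, O9 and C4. C7 retains its own oxygen as a carbonyl group outside the ring, and with O9 it forms a cyclic ester linkage. C4 is doubly bonded to the bromine-bearing carbon, which lies outside the ring and retains its hydrogen. The ethyl group remains on C8, which also retains its hydrogen and is drawn as a stereocentre.

As drawn, this reaction is a [2+2] cycloaddition of two ketenes to a 4-alkylidene beta-lactone (the diketene type); a card of that class is counted over 47 such reactions that we have computed ourselves, each with a path that joins its two ends; all of them pair two ketenes with at most one group each, and have a halogen as their varied group. A barrier counts from the separated molecules; all energies are electronic, at ωB97M-V/def2-TZVP//B3LYP-D3(BJ)/def2-SVP in the gas phase. The card's barriers have a median of 13.7 kcal/mol; eight of ten lie between 9.3 kcal/mol and 18.6 kcal/mol. The card's test on itself: each member is left out in turn and given the median of the others; the mean absolute error is 2.9 kcal/mol, and 40% of the estimates lie within two kcal/mol. The card's estimate for this reaction, made without it, comes to 13.6 kcal/mol. Calculated, the barrier is 15.6 kcal/mol. Against the card's middle eight tenths this barrier lies inside the span. At 2.0 kcal/mol too low, the estimate's miss is smaller than the card's mean error of 2.9 kcal/mol. At the saddle point, for C8-C4 eight of ten of the card's reactions have 1.64 Å to 1.92 Å, the card estimates 1.79 Å, and the calculation gives 1.74 Å; for C7-O9 eight of ten of the card's reactions have 2.35 Å to 2.60 Å, the card estimates 2.44 Å, and the calculation gives 2.46 Å. As judged by how far its bonds have changed, the saddle point is early.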